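`COC(=O)c1ccc([C:5](=[O:1])[N:7](C)[SiH3:4])cc1`

The first thought on seeing these two structures would be to ask where the silyl group sits on each side. It stands on N7 at the left and on O1 at the right: `COC(=O)c1ccc([C:5](=[O:1])[N:7](C)[SiH3:4])cc1>>COC(=O)c1ccc(/[C:5]([O:1][SiH3:4])=[N:7]\C)cc1`. As drawn, from left to right, this step is a 1,3-shift of a silyl group from nitrogen to oxygen. The rest of the molecule reads off the drawing. C5 carries a benzene ring, and that ring bears the ester group para to C5. N7 bears a methyl group. C5 stays bonded to the ring, to O1 and to N7 on both sides, and the chain O1, C5, N7 links the two positions of silicon. As drawn, Si4-O1 forms and Si4-N7 breaks, while C5-O1 drops to a single bond and N7-C5 rises to a double bond.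

The forecaster pictured a cyclic transition state with Si4 bound to N7 and O1 at once. Silicon would then be roughly pentacoordinate at the saddle point. The carbonyl would turn into a carbon-nitrogen double bond as the carbon-oxygen bond gave up its double-bond character. The forecaster reasoned that silicon would tolerate such a hypervalent geometry and long bonds. It expected a moderate barrier for the shift. The forecaster reasoned that both bonds to silicon should be partly intact at the transition state. It concluded that the transition state should be central. Si4-N7 was expected to be stretched there, and Si4-O1 should still be considerably longer than in the product.

What does the saddle point look like? The calculation locates one with a single imaginary frequency of 269i cm-1. Si4-O1 makes up 53% of the stretching of the two forming and breaking bonds in the imaginary mode, and Si4-N7 makes up 47% of the stretching of the two forming and breaking bonds in the imaginary mode. Consider the bond that goes. The optimised structures give Si4-N7 at 1.80 Å at the reactant end of the path and then Si4-N7 at 2.01 Å at the transition state. The forecast of 2.05 Å for Si4-N7 came out 0.04 Å too long, which counts as a hit. Now the bond that comes. Its computed values are Si4-O1 at 1.72 Å at the product end of the path and Si4-O1 at 1.92 Å at the transition state. As for this second distance, the forecast of 1.95 Å for Si4-O1 came out 0.03 Å too long, which counts as a hit.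

How far have the bonds come? Lengths alone leave that open, and two further measures enter here: the charges are IAO charges and the bond orders are of Wiberg's kind, in the IAO basis, at B3LYP-D3(BJ)/def2-SVP. The two bonds to silicon show a bond order of 0.46 for Si4-O1 at the transition state and a bond order of 0.47 for Si4-N7. Within the amide unit the computed values are a bond order of 1.52 for N7-C5 and a bond order of 1.26 for C5-O1. Si4-O1 has covered 59% of the way to its product bond order, and Si4-N7 has covered 46% of the way to its product bond order. On average the two forming and breaking bonds stand at 53% of their change in bond order. The same structure has a synchronicity of 0.87 at the transition state. On the position of the saddle point along the path, the blind forecast that the transition state would be central holds: the transition state is central. Along the path the bonds change in one stage.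

The charges on the three atoms at the moving end of the molecule come next. The migrating atom appears as Si4 with a charge of 0.75 e at the reactant end of the path and then as Si4 with a charge of 0.78 e at the transition state. The atom it leaves appears as N7 with a charge of -0.43 e at the reactant end of the path and then as N7 with a charge of -0.34 e at the transition state. The atom it reaches appears as O1 with a charge of -0.48 e at the reactant end of the path and then as O1 with a charge of -0.54 e at the transition state.

How high does the step lie? The energies need their convention: barriers are counted from the reactant at its lowest located minimum; unless something else is named they are given in free energy (low modes after Grimme, 1 atm), in the gas phase, at ωB97M-V/def2-TZVP//B3LYP-D3(BJ)/def2-SVP. The balance of the step comes to a reaction energy in free energy (low modes after Grimme, 1 atm) between the separate, relaxed molecules of the two sides at ωB97M-V/def2-TZVP//B3LYP-D3(BJ)/def2-SVP in the gas phase that comes to 2.8 kcal/mol. The climb itself comes out as a barrier in free energy (low modes after Grimme, 1 atm) above the reactant at its lowest located minimum at ωB97M-V/def2-TZVP//B3LYP-D3(BJ)/def2-SVP in the gas phase that comes to 10.3 kcal/mol. The blind forecast of 26.0 kcal/mol for the barrier in free energy (low modes after Grimme, 1 atm) above the reactant at its lowest located minimum at ωB97M-V/def2-TZVP//B3LYP-D3(BJ)/def2-SVP in the gas phase came out 15.7 kcal/mol too high.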